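Which bonds have to be made and broken, between which labelled atoms, in `CC(=O)/[CH:8]=[N+:1](\C)[CH2-:4].N#CC[CH:2]=[CH2:3]>>CC(=O)[C@H:8]1[N:1](C)[CH2:4][CH2:3][C@@H:2]1CC#N`?

As drawn, from left to right, this step is a 1,3-dipolar cycloaddition of an azomethine ylide to an alkene.

Two bonds form, C8-C2 and C4-C3, and each is new on the product side. No connection between atoms is broken outright; the C2-C3 bond drops to a single bond. The ylide `[CH2-:4]/[N+:1](C)=[CH:8]/C(C)=O` has C8, N1 and C4 in a row: N1 bears the formal positive charge and a methyl group and is doubly bonded to C8, while C4 is a methylene end with the formal negative charge, singly bonded to N1. C8 carries one hydrogen and an acetyl group, attached through its carbonyl carbon. In the alkene `[CH2:3]=[CH:2]CC#N`, C3 is the terminal methylene carbon, and C2 carries one hydrogen and a cyanomethyl group. The product `CC(=O)[C@@H:8]1[C@@H:2](CC#N)[CH2:3][CH2:4][N:1]1C` is a saturated ring of five atoms, running N1, C8, C2, C3, C4 and back to N1. It carries no formal charges, and N1 has three single bonds, to C8, to C4 and to its methyl group. C8 and C2 are stereocentres in the product as drawn, each with its hydrogen.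

Each reaction energy is taken between the separate, relaxed molecules of the two sides; all energies are electronic energies in the gas phase; one set of geometries, optimised at B3LYP-D3(BJ)/def2-SVP, serves both levels. For this step the calculation gives a reaction energy of -58.2 kcal/mol at M06-2X/def2-TZVP and of -63.1 kcal/mol at ωB97M-V/def2-TZVP: the reaction energy shifts by -4.9 kcal/mol. Among the 449 steps counted for this class, the shift has its median at -4.5 kcal/mol; -5.3 kcal/mol to -3.6 kcal/mol holds eight of ten; this step, one of those counted, lies inside that span. For a further step of this class, the estimate of the reaction energy at ωB97M-V/def2-TZVP is the value at M06-2X/def2-TZVP less 4.5 kcal/mol, give or take 0.9 kcal/mol, as far as that span reaches from the median; the margin is on the shift between the two levels alone, not on how accurate either level is. This step by the rule: -58.2 kcal/mol less 4.5 kcal/mol comes to -62.7 kcal/mol, where ωB97M-V/def2-TZVP gives -63.1 kcal/mol, a gap of 0.4 kcal/mol, inside the margin.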